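`C/[CH:1]=[C:9](/N)N[C:8](O)=[O:7]`

Which groups sit at the reacting atoms? C1 carries a methyl group and a hydrogen. C9 carries an amino group and a second nitrogen, and that nitrogen links it to C8, which carries a hydroxyl group and the doubly bonded O7: `C/[CH:1]=[C:9](/N)N[C:8](O)=[O:7]>>C[C@@H:1]1[O:7][C@:8]2(O)N[C@@:9]21N`.

The class of this step gathers steps that start from one molecule, drawn from a public data set and recomputed at one level, in each of which, as here, a carbon-carbon bond forms, a carbon-oxygen bond forms, a carbon-carbon double bond becomes a single bond and a carbon-oxygen double bond becomes a single bond. The sorting looks at the changing bonds and at which of them share an atom, at nothing beyond in the molecule; the members hold up to 9 non-hydrogen atoms.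

What kind of molecule is the reactant? It is an open chain with no ring: an alkene with two nitrogens on one end, and a carbamic acid built on one of those nitrogens. The alkene joins C1 to C9, and the carbonyl group joins C8 to O7. Along the chain the atoms run C1, C9, the linking nitrogen, C8, O7.

Which bonds change? Two bonds form, C8-C9 and C1-O7. C9-C1 drops to a single bond, and C8-O7 drops to a single bond.

What is new in the product? The product `C[C@@H:1]1[O:7][C@:8]2(O)N[C@:9]12N` holds two rings that share the new bond C8-C9. One ring runs through C1, O7, C8 and C9, the other through C8, C9 and the linking nitrogen. C1 now bears O7, C8 bears O7, the hydroxyl group, the linking nitrogen and C9, and C9 bears C1, C8 and both nitrogens.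

The two barriers told here count from the minimum at the reactant end of the path; in this class one molecule passes through the saddle point; all at B3LYP-D3(BJ)/def2-SVP in the gas phase, the geometries and harmonic frequencies too. To the electronic barrier is added the change in zero-point energy, the energy that a molecule's vibrations keep even at absolute zero. This step has an electronic barrier of 99.1 kcal/mol; with zero-point energy it stands at 96.6 kcal/mol: a correction of -2.5 kcal/mol. 107 of this class's steps give a median correction of -1.6 kcal/mol; their middle four fifths span -2.5 kcal/mol to -1.0 kcal/mol; the step told here lies at the lower end of that range. For a further step of the class: its electronic barrier less 1.6 kcal/mol, margin 0.9 kcal/mol: enough in at least four of five counted steps. Here: 99.1 kcal/mol less 1.6 kcal/mol leaves 97.5 kcal/mol, against 96.6 kcal/mol computed: 0.9 kcal/mol apart, inside the margin.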